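`C[N+:5](=[CH2:4])[N-:2]C(=O)C(F)(F)F.CC/[CH:1]=[CH:6]/C>>CC[C@H:1]1[CH2:4][N:5](C)[N:2](C(=O)C(F)(F)F)[C@@H:6]1C`

`C[N+:5](=[CH2:4])[N-:2]C(=O)C(F)(F)F.CO/[CH:1]=[CH:6]/C>>CO[C@H:1]1[CH2:4][N:5](C)[N:2](C(=O)C(F)(F)F)[C@@H:6]1C`

The pair shown is made of two reactions of a single class: each time, from left to right as drawn, a 1,3-dipolar cycloaddition of an azomethine imine to an alkene.

The two reactions differ at a single position: C1 of the alkene carries an ethyl group in the ethyl member and a methoxy group in the methoxy member, the ethyl group attached through carbon and the methoxy group through oxygen. On the left-hand side of each reaction stand two separate molecules. One is the azomethine imine common to both members: a methylene end, C4, is doubly bonded to N5, which carries a methyl group and a formal positive charge, and N5 is singly bonded to N2, which carries a formal negative charge and a trifluoroacetyl group. The other is the alkene, with C1 doubly bonded to C6 and a methyl group on C6. On the right-hand side stands one molecule, a neutral five-membered ring with two adjacent nitrogen atoms. The bonds C4-C1 and N2-C6 form. C4-N5 drops to a single bond, C1-C6 drops to a single bond, and the formal charges on N5 and N2 are gone. The ring runs from C1 through C4, N5, N2 and C6 back to C1. The changed group sits directly on C1 on both sides, on an atom whose bonds change. On the left-hand side that atom is an end of the double bond to C6; on the right-hand side it is the ring carbon joined to C4 and C6.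

Right-hand side less left-hand side, taken between the separate, relaxed molecules of the two sides: that is either member's reaction energy; a difference of 1.0 kcal/mol or less is too close to call; above that, the lower reaction energy is the more negative or less positive one; structures are not part of the comparison: reactants and products are the gas-phase ones in both media; the reaction energies compared are electronic ones, from the single level B3LYP-D3(BJ)/def2-SVP.

In the gas phase, -46.7 kcal/mol is computed as the reaction energy of the ethyl member, -41.8 kcal/mol as that of the methoxy member; the ethyl member's reaction energy is the lower of the two, by 4.9 kcal/mol.

Taken in a conductor-like polarizable continuum model of acetonitrile, the reaction energy is -42.5 kcal/mol in the ethyl member's case and -37.6 kcal/mol in the methoxy member's: the ethyl member is lower in reaction energy by 4.9 kcal/mol.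

The difference, the methoxy member's reaction energy less the ethyl member's, is what a formal exchange would cost or give: the methoxy member's reaction forwards together with the ethyl member's backwards.

Putting the conductor-like model of acetonitrile in place of the gas phase shifts the ethyl member's reaction energy by +4.2 kcal/mol and the methoxy member's by +4.2 kcal/mol: the difference stays at +4.9 kcal/mol, the same to the tenth.

The count for this class covers 288 pairs built from 303 reactions: a pair's difference changes by a median of 0.8 kcal/mol, against 5.5 kcal/mol for a reaction energy alone, both as sizes; in eight pairs out of ten the change is 1.6 kcal/mol or less; for the 200 pairs that can be ranked in the gas phase, the ranking in the conductor-like model of acetonitrile is the same in 165, reversed in 3 and too close to call in 32; this pair was itself counted for the class.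

For a pair of the class that was not counted, take the difference as it stands in the gas phase and use that value in the conductor-like model of acetonitrile: eight pairs out of ten stay within 1.6 kcal/mol; the lower member stays the lower in 165 of 200 pairs that can be ranked; one reaction energy alone shifts by 5.5 kcal/mol in the median, at least double the 0.8 kcal/mol of a difference; agreement between the two settings is counted; the accuracy of the continuum model is a separate matter.

The rule holds exactly here: the difference is the same to the tenth at both settings; the ranking is the same both times: the ethyl member lies lower in the gas phase and in the conductor-like model of acetonitrile.

How often such an estimate holds was counted on some computed cases of the class; for further cases it may hold less often.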